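`C1C[N:1](CC(N2[C@@H](CC(=N2)c2cc3c(cccc3)oc2=O)c2ccccc2)=O)C[C@H](C)C1.C[CH2:8][Br:3]`

Student: I keep seeing several numbers for one saddle point, so which one is the barrier?

Tutor: The bonds to watch are N1-C8 and C8-Br3, in `C1C[N:1](CC(N2[C@@H](CC(=N2)c2cc3c(cccc3)oc2=O)c2ccccc2)=O)C[C@H](C)C1.C[CH2:8][Br:3]>>C[C@@H]1CCC[N@+:1](CC(=O)N2N=C(c3cc4ccccc4oc3=O)C[C@H]2c2ccccc2)([CH2:8]C)C1.[Br-:3]`. N1-C8 forms and C8-Br3 breaks. What happens here is a halide displacement at carbon by a tertiary amine. In the substrate N1 carries three carbons and no charge; in the product it carries four carbons and a positive charge, and Br3 stands alone as bromide.

The word barrier leaves two things open. What kind of energy is meant? And from where is the height counted?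

For the first number, the zero is the isolated molecules, with gas-phase electronic energy, where nothing else is named. Both geometries and energies rest on OrbMol v2, which is a neural network potential. This step carries a 13.7 kcal/mol barrier, in electronic energy, above the separate molecules. One starting conformer underlies the barrier.

Now for the kind of energy, which the calculation carries from the bare electronic energy on to free energy. The treatment of low modes after Grimme gives each vibration an entropy between that of a harmonic oscillator and that of a free rotor, the softer vibration lying closer to the rotor, while zero-point energy and enthalpy stay harmonic. The barrier measured from the isolated molecules goes up by 15.5 kcal/mol once free energy (298 K and 1 atm, low modes treated after Grimme) takes the place of electronic energy. The step then carries a 29.2 kcal/mol barrier, in free energy, above the separated molecules.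

Now the zero. Up to here the substrate and the bromoethane stand apart; the other zero takes the two partners as one unit, a minimum of its own. Counting from the two partners' complex instead of the separate molecules adds 9.0 kcal/mol to the electronic barrier. That gives the step a 22.7 kcal/mol barrier, in electronic energy, above the partners' complex. The same zero, with the other kind of energy, gives a 23.9 kcal/mol barrier, in free energy, above the complex of both partners. The potential imitates ωB97M-V with def2-TZVPD.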